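Exam question: for the reaction `CC(=O)OCC[S:2]C.C#C[CH2:5][Br:1]>>C#C[CH2:5][S@+:2](C)CCOC(C)=O.[Br-:1]`, where on the path does the transition state lie, and how high is the barrier?

Answer. The bond S2-C5 has to be made and the bond C5-Br1 has to be broken; no other bond of the drawn structures changes. The sulfur partner is `CC(=O)OCC[S:2]C`. Its atom S2 is bonded to a methyl carbon and to a two-carbon chain, and that chain ends at the single-bonded oxygen of an acetate ester group. As drawn, S2 has two carbon neighbours and no formal charge. The other partner is `C#C[CH2:5][Br:1]`. There C5 is a methylene carbon whose two heavy neighbours are Br1 and a carbon of the terminal triple bond. The ester group and the triple bond stand unchanged on both sides of the arrow. On the right-hand side stands `C#C[CH2:5][S@+:2](C)CCOC(C)=O`, in which S2 has three carbon neighbours, namely the methyl carbon, the chain and C5, and carries a formal positive charge. Beside it stands `[Br-:1]`, in which Br1 stands alone as an anion with a formal negative charge. The two partners on the left are neutral, and the two species on the right carry one positive and one negative charge.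

As drawn, from left to right, this step is a bimolecular alkylation of a sulfide by an alkyl halide to a sulfonium salt.

Two conventions are needed for reading the path. For the energies, barriers are counted from the complex of the two partners; unless something else is named they are given in electronic energy, in a conductor-like polarizable continuum model of acetonitrile, at B3LYP-D3(BJ)/ma-def2-SVP (with p functions on hydrogen); the geometries were optimised in that medium too. For the bonds, by bond order is meant the Wiberg bond order in the IAO basis. Along the path the bonds change in one stage.

Where does the transition state lie? The transition state comes at 47% of the stretch of the path in which the bonds change. Judged by how far the bond changes have come at the transition state, 47% on average (under 40% early, over 60% late), the transition state is central; the per cent of the stretch says where it lies on the way, which is another measure.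

At the transition state the bonds to read are S2-C5, the one being made, and C5-Br1, the one being broken. 47% into the stretch of the path in which the bonds change, the electronic energy at B3LYP-D3(BJ)/ma-def2-SVP (with p functions on hydrogen) in a conductor-like polarizable continuum model of acetonitrile stands at 10.6 kcal/mol above the complex of the two partners; S2-C5 is 2.55 Å long (bond order 0.34), C5-Br1 is 2.58 Å long (0.40).

How high is the barrier? The calculation gives a 10.6 kcal/mol barrier in electronic energy above the complex of the two partners at B3LYP-D3(BJ)/ma-def2-SVP (with p functions on hydrogen) in a conductor-like polarizable continuum model of acetonitrile. Beside it stands an 18.6 kcal/mol barrier in electronic energy above the complex of the two partners at ωB97M-V/def2-TZVP//B3LYP-D3(BJ)/ma-def2-SVP (with p functions on hydrogen) in a conductor-like polarizable continuum model of acetonitrile.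

Past the saddle point the atoms to watch remain S2, C5 and Br1. 73% into the stretch of the path in which the bonds change, the electronic energy at B3LYP-D3(BJ)/ma-def2-SVP (with p functions on hydrogen) in a conductor-like polarizable continuum model of acetonitrile stands at 6.7 kcal/mol above the complex of the two partners; S2-C5 is 2.26 Å long (bond order 0.63), C5-Br1 is 2.83 Å long (0.15).

The point at 73% of that stretch is not the path's end: its energy stands 14.9 kcal/mol above the minimum at the product end of the path. The calculation arrives at a reaction energy in electronic energy between the minima at the two ends of the path at B3LYP-D3(BJ)/ma-def2-SVP (with p functions on hydrogen) in a conductor-like polarizable continuum model of acetonitrile that comes to -8.2 kcal/mol.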